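Which bonds have to be made and broken to turn the left side of `C/[N:2]=[CH:1]/[CH:5]=[CH:9]\[O:4][C:8](=O)c1cc(F)cc(F)c1>>C[N:2](/[CH:1]=[CH:5]\[CH:9]=[O:4])[C:8](=O)c1cc(F)cc(F)c1` into the right side?

N2-C8 has to be made and O4-C8 has to be broken. As drawn, from left to right, this step is a 1,5-shift of an acyl group from oxygen to nitrogen.

Start with the molecule on the left. Its backbone is an open chain of five atoms in the order N2, C1, C5, C9, O4. N2 carries a methyl group and is joined to C1 by a double bond, and this end of the chain is an imine. Across that double bond, the methyl group and C5 stand on opposite sides. C1 is joined to C5 by a single bond, and C5 and C9 share a carbon-carbon double bond. As drawn, C1 and O4 stand on the same side of that double bond. C9 is joined to O4 by a single bond, and O4 is the single-bonded oxygen of an ester group whose carbonyl carbon is C8. C1, C5 and C9 each carry one hydrogen. C8 also bears its own carbonyl oxygen and a benzene ring, and that ring carries two fluorine atoms, each meta to the ring carbon attached to C8. The ring, its fluorine atoms, the methyl group and the carbonyl oxygen on C8 keep all their bonds.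

C8 is bonded to O4 on the left and to N2 on the right: the new bond N2-C8 forms, and O4-C8 breaks. The other four bonds of the chain change order. C1-C5 rises to a double bond, and C9-O4 rises to a double bond. N2-C1 drops to a single bond, and C5-C9 drops to a single bond. In the product, N2 is an amide nitrogen bearing the methyl group, C1 and C8, and O4 is the carbonyl oxygen of an aldehyde at C9. As drawn, N2 and C9 stand on the same side of the new double bond between C1 and C5.

In this class one molecule passes through the saddle point; level, geometries and harmonic frequencies: B3LYP-D3(BJ)/def2-SVP; an ideal gas, 298.15 K, 1 atm; barriers count from the reactant at its lowest located minimum. The Gibbs free energy of activation is the electronic barrier plus the changes in zero-point energy and thermal enthalpy, plus the entropy term, which is minus the temperature times the change in entropy. The barrier goes from 11.7 kcal/mol in electronic energy to 13.5 kcal/mol in free energy: by +1.8 kcal/mol. One molecule keeps its translation and nearly all its rotation: the entropy term alone comes to +2.7 kcal/mol. In the 96 reactions counted for this class the median correction is +2.0 kcal/mol, four in five from +1.2 kcal/mol to +2.5 kcal/mol; here it lies inside that range. Adding 2.0 kcal/mol to the electronic barrier of each of these reactions gave the one in free energy to within 0.8 kcal/mol in at least four cases in five: the margin to keep. This reaction's own sum, 13.7 kcal/mol, misses the computed 13.5 kcal/mol by 0.2 kcal/mol: inside the margin.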